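`C=C[C:5]#[N+:2][O-:4].COC(=O)C1=CC(=O)[CH:1]=[CH:3]C1=O`

The forecaster judged the ring double bond between C1 and C3 to be strongly electron-poor on first sight of the structures, with a carbonyl group beside each carbon and the ester group draining the ring further. The step drawn here, read from left to right, is a 1,3-dipolar cycloaddition of a nitrile oxide to an alkene. Partner A is `C=C[C:5]#[N+:2][O-:4]`, which bears N2, O4 and C5, and partner B is `COC(=O)C1=CC(=O)[CH:1]=[CH:3]C1=O`, which bears C1 and C3.

The drawings fix the frame of the problem. Two bonds form, C5-C1 and O4-C3, and C1-C3 drops to a single bond while C5-N2 drops from a triple to a double bond. The new ring of the drawn product has five members: C5, N2, O4, C3 and C1. It shares C1 and C3 with the six-membered ring, and the vinyl group stays on C5.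

From these structures the forecaster reasoned that the vinyl group should make the carbon end of the dipole softer and more nucleophilic, mistaking that carbon for the nucleophilic end, which in a nitrile oxide is the oxygen. It expected the filled orbital of the dipole to meet the empty orbital of the ring. The forecaster mistakenly expected a larger orbital coefficient on C5, though the filled orbital of the dipole is larger on O4, and it expected a shorter C5-C1 contact at the transition state, with O4-C3 the longer of the two. The forecaster reasoned that the strong activation of the ring should lower the barrier. It also expected a substantially exothermic step, with two new bonds forming. The forecaster concluded that the transition state should resemble the separated reactants and should therefore be early.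

What does the calculation find along the path? To begin with its overall form, the path has a single stage. The next question concerns the two contacts at the saddle point. The optimised structure has C5-C1 at 2.15 Å at the transition state, and the forecast of 2.20 Å for C5-C1 came out 0.05 Å too long, which counts as a hit. The carbon-oxygen contact appears in that same structure as O4-C3 at 2.25 Å. The forecast of 2.40 Å for O4-C3 came out 0.15 Å too long, which counts as a hit. For reference, the path ends with C5-C1 at 1.53 Å at the product end of the path and O4-C3 at 1.46 Å.

Lengths alone leave open how far the electronic rearrangement has gone, so bond orders are the next thing to consider. By bond order is meant the Wiberg bond order in the IAO basis, by charge the IAO charge, at B3LYP-D3(BJ)/def2-SVP. The two new bonds appear in the computed saddle point as C5-C1 with a bond order of 0.32 at the transition state and O4-C3 with a bond order of 0.24. The three bonds of the original framework stand at C5-N2 with a bond order of 2.03, C1-C3 with a bond order of 1.50 and N2-O4 with a bond order of 1.41. Set against the whole course of the step, C5-C1 has made 33% of its change in bond order, and O4-C3 has made 26% of its change in bond order. The two forming bonds have made 30% of their change in bond order on average. As to the position of the saddle point on the path, the blind forecast that the transition state would be early holds: the transition state is early.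

Where has the charge gone by this point? Across the pair, partner A has given up 0.07 e of charge at the transition state, and partner B has taken up 0.07 e of charge at the transition state. Atom by atom, the oxygen end runs from a charge of -0.35 e on O4 at the reactant end of the path to a charge of -0.27 e on O4 at the transition state. The carbon end of the dipole runs from a charge of 0.01 e on C5 at the reactant end of the path to a charge of 0.07 e on C5 at the transition state. On the ring, the path takes C1 from a charge of -0.17 e on C1 at the reactant end of the path to a charge of -0.20 e on C1 at the transition state, while C3 goes from a charge of -0.13 e on C3 at the reactant end of the path to a charge of -0.13 e on C3 at the transition state.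

That leaves the energies, and their convention needs stating once. The level is ωB97M-V/def2-TZVP//B3LYP-D3(BJ)/def2-SVP in the gas phase and the energies are given in electronic energy, unless something else is named; a barrier is counted from the separated molecules. For the step as a whole, the calculation arrives at a reaction energy in electronic energy between the separate, relaxed molecules of the two sides at ωB97M-V/def2-TZVP//B3LYP-D3(BJ)/def2-SVP in the gas phase that comes to -43.7 kcal/mol.

How is the cost of reaching the saddle point shared between the two molecules? The electronic distortion energy of partner B at B3LYP-D3(BJ)/def2-SVP in the gas phase, 4.6 kcal/mol, is smaller than that of partner A, 20.0 kcal/mol. The balance of costs and attraction can be written out in full: the 20.0 kcal/mol of electronic energy to distort partner A, the 4.6 kcal/mol of electronic energy to distort partner B and the electronic interaction energy of -21.0 kcal/mol between them add up to the barrier of 3.6 kcal/mol in electronic energy above the separated molecules at B3LYP-D3(BJ)/def2-SVP in the gas phase. The figure that answers the question of the barrier is a barrier of 8.3 kcal/mol in electronic energy above the separated molecules at ωB97M-V/def2-TZVP//B3LYP-D3(BJ)/def2-SVP in the gas phase, and the blind forecast of 11.0 kcal/mol for the barrier in electronic energy above the separated molecules at ωB97M-V/def2-TZVP//B3LYP-D3(BJ)/def2-SVP in the gas phase came out 2.7 kcal/mol too high.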